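I begin with what the forecaster saw, the structures and nothing else: `CC[B:1](CC)[CH2:2][C:7](COC(C)=O)=[O:3]>>CC[B:1](CC)[O:3][C:7](COC(C)=O)=[CH2:2]`.

As drawn, from left to right, this step is a 1,3-shift of boron from carbon to oxygen in an alpha-boryl ketone.

The forecaster thought at once of the empty orbital on boron. I pause on that thought and read the drawing properly. On the left, B1 carries two ethyl groups and is bonded to C2. C2 is a methylene carbon bonded to C7. C7 bears the carbonyl oxygen O3 and an acetoxymethyl group. On the right, B1 is bonded to O3, and C2 is a methylene end doubly bonded to C7. The two ethyl groups stay on boron on both sides. The acetoxymethyl group stays on C7 on both sides. So B1-C2 breaks and B1-O3 forms. C2-C7 rises to a double bond. C7-O3 drops to a single bond. That is all the drawing tells me.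

Now I follow the forecaster's line. It reasoned that the lone pair of O3 would flow into the empty orbital on B1. The forecaster pictured the electron pair of B1-C2 sliding toward C2-C7. That would bring B1, C2, C7 and O3 into one cyclic transition state. The forecaster argued that the boron-oxygen bond would be the stronger of the two. It reasoned that the step would therefore run strongly downhill. It concluded that the transition state should be early and should look like the reactant. The boron-carbon bond should then be only moderately stretched. The boron-oxygen bond should still be long and only partly formed. The forecaster thought that the closed cycle and the pyramidalizing of C2 would keep the barrier from vanishing, but it was mistaken about C2, which starts tetrahedral and flattens in this step.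

That settles the expectations. I turn to the calculation, and I fix the terms of the energies. The level is PBE0-D3(BJ)/def2-TZVP//B3LYP-D3(BJ)/def2-SVP in the gas phase, the energies are given in electronic energy and a barrier is counted from the minimum at the reactant end of the path, unless something else is named.

I want both ends of the path in hand before the climb. The step comes with a -14.3 kcal/mol reaction energy in electronic energy between the minima at the two ends of the path at PBE0-D3(BJ)/def2-TZVP//B3LYP-D3(BJ)/def2-SVP in the gas phase.

Now the climb itself. The saddle point lies at a barrier that comes to 7.7 kcal/mol in electronic energy above the minimum at the reactant end of the path at PBE0-D3(BJ)/def2-TZVP//B3LYP-D3(BJ)/def2-SVP in the gas phase. The blind forecast of 13.0 kcal/mol for the barrier in electronic energy above the minimum at the reactant end of the path at PBE0-D3(BJ)/def2-TZVP//B3LYP-D3(BJ)/def2-SVP in the gas phase was 5.3 kcal/mol too high.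

Next I go to the geometry, one bond at a time. I take the oxygen side now, and I anchor it at the finished structure, with B1-O3 measuring 1.38 Å at the product end of the path. The optimised saddle point has B1-O3 measuring 1.57 Å at the transition state. The forecast of 1.78 Å for B1-O3 was 0.21 Å too long.

I move to the carbon side and anchor it at the start, with B1-C2 measuring 1.60 Å at the reactant end of the path. The saddle point then has B1-C2 measuring 1.90 Å at the transition state. The forecast of 1.80 Å for B1-C2 was 0.10 Å too short, which counts as a hit.

One question remains: what does this transition state look like? Distances alone will not settle that for me, so I need charges and bond orders. Charges are IAO charges and bond orders are Wiberg bond orders in the IAO basis, at B3LYP-D3(BJ)/def2-SVP.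

I check the oxygen atom. The path opens with O3 with a charge of -0.41 e at the reactant end of the path, and the saddle point has O3 with a charge of -0.35 e at the transition state. I check the boron atom the same way. The path opens with B1 with a charge of 0.36 e at the reactant end of the path, and the saddle point has B1 with a charge of 0.32 e at the transition state.

Now the two bonds to boron. The saddle point has a bond order of 0.72 for B1-O3 and a bond order of 0.55 for B1-C2. I also want the two bonds of the carbon-oxygen chain. There the structure has a bond order of 1.32 for C2-C7 and a bond order of 1.36 for C7-O3.

I convert the bonds to boron into progress. B1-O3 has covered 59% of the way to its product bond order. B1-C2 has covered 43% of the way to its product bond order. B1-O3 is further along than B1-C2 at the transition state. On average the two forming and breaking bonds stand at 51% of their change in bond order at the transition state. The same saddle point carries a synchronicity of 0.85 at the transition state. Along the path the bonds change in one stage. The blind forecast that the transition state would be early does not hold: this is a central transition state.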